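As drawn, the reaction is `[CH3:3][OH:4].C/[N:5]=[CH:8]/CC(F)(F)F>>[CH2:3]=[O:4].C[NH:5][CH2:8]CC(F)(F)F`. The step drawn here, read from left to right, is an uncatalysed transfer of two hydrogens from an alcohol to an imine. The alcohol is methanol, `[CH3:3][OH:4]`: C3 carries three hydrogens, H3 among them, and its one other neighbour is O4, which carries H4. This molecule has no other carbon and no other group at either reacting atom. The imine, `C/[N:5]=[CH:8]/CC(F)(F)F`, has its double bond between N5 and C8. N5 carries a methyl group and no hydrogen. C8 carries one hydrogen and a methylene group, and that methylene bears the trifluoromethyl group. The carbon holding the three fluorines thus stands two bonds from C8, and no fluorine is bonded to a reacting atom. Neither reactant has a ring or a formal charge.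

Two bonds to hydrogen form in this step and two break. At the carbon of the alcohol, H3-C3 breaks, and H3-C8 forms at the carbon of the imine. At the oxygen, O4-H4 breaks, and H4-N5 forms at the nitrogen of the imine. C3-O4 rises to a double bond and C8-N5 drops to a single bond. No bond between a heavy atom of the alcohol and a heavy atom of the imine appears on the right. There stand two neutral molecules: formaldehyde, `[CH2:3]=[O:4]`, in which C3 now bears two hydrogens and O4 bears none, and the secondary amine `C[NH:5][CH2:8]CC(F)(F)F`, in which C8 now bears two hydrogens, the former H3 one of them, and N5 bears the former H4 beside the methyl group and C8.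

Counted from the separated molecules: electronic energies, gas phase, geometries from B3LYP-D3(BJ)/def2-SVP throughout. +0.2 kcal/mol: by so much this step's barrier moves from M06-2X/def2-TZVP, 30.7 kcal/mol, to ωB97M-V/def2-TZVP, 30.9 kcal/mol. Its class, 92 steps computed alike, has a median of -0.2 kcal/mol for that change, with eight of ten from -0.6 kcal/mol to +0.2 kcal/mol: this step lies at the upper edge of that span. Between M06-2X/def2-TZVP and ωB97M-V/def2-TZVP the class's median move is small, -0.2 kcal/mol: on a next step of this class computed alike it is the allowance that counts: 0.4 kcal/mol around the barrier at M06-2X/def2-TZVP with the median added, as in eight of ten or more of these steps. This step's own sum, 30.5 kcal/mol, misses its barrier at ωB97M-V/def2-TZVP by 0.4 kcal/mol: within the allowance; taken as it is, the barrier at M06-2X/def2-TZVP misses that at ωB97M-V/def2-TZVP by 0.2 kcal/mol; this step is one of the 92 steps counted.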